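The bonds to be made and broken are read from `C[N+:2](C)(C)[N-:9][C:7](=[O:6])[c:4]1ccncc1>>C[N:2](C)C.c1c[c:4]([N:9]=[C:7]=[O:6])ccn1`: C4-N9 forms, while C4-C7 and N9-N2 break. As drawn, from left to right, this step is a Curtius-type rearrangement of an N-acyl aminimide, the carbon group passing from the acyl carbon to nitrogen as the tertiary amine leaves. The reactant `C[N+:2](C)(C)[N-:9][C:7](=[O:6])[c:4]1ccncc1` is a neutral molecule carrying two adjacent formal charges: N2 is a positive nitrogen with three methyl groups, and its neighbour N9, formally negative, is bonded to N2 and to the acyl carbon C7. C7 carries a double bond to O6 and a single bond to C4. C4 is a ring carbon of a six-membered pyridine ring, opposite the ring nitrogen, and it bears no hydrogen. Two molecules come out of the one reactant. One is trimethylamine `C[N:2](C)C`, in which N2 is a neutral nitrogen. The other is the isocyanate `[O:6]=[C:7]=[N:9][c:4]1ccncc1`, whose new C4-N9 bond places N9 on the ring; C7-N9 rises to a double bond, C7 now bears N9 and O6 alone, and both formal charges are gone. Counted from the reactant at its lowest located minimum: electronic energies, gas phase, geometries from B3LYP-D3(BJ)/def2-SVP throughout. At B3LYP-D3(BJ)/def2-SVP this step's barrier is 36.7 kcal/mol, at ωB97M-V/def2-TZVP 40.5 kcal/mol: a move by +3.8 kcal/mol. Computed alike, 33 steps of its class show a median move of +3.9 kcal/mol; eight of ten moves range from +3.6 kcal/mol to +5.6 kcal/mol: this step lies inside that span. For a next step computed alike expect the barrier at ωB97M-V/def2-TZVP within 1.7 kcal/mol of its barrier at B3LYP-D3(BJ)/def2-SVP plus the class's median: among the steps counted the allowance covered eight of ten or more. If nothing is added, this step's barrier at B3LYP-D3(BJ)/def2-SVP is 3.8 kcal/mol off the one at ωB97M-V/def2-TZVP; the sum with the median is 40.6 kcal/mol, 0.1 kcal/mol the distance left: within the allowance. The 33 steps counted include this step.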